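Start with what sits on the reacting atoms in this drawing: `O=[C:3]1[CH2:2][C@H:5](c2ccc(C(F)(F)F)cc2)[O:8]1>>O=[C:3]=[CH2:2].FC(F)(F)c1ccc([CH:5]=[O:8])cc1`. The step drawn here, read from left to right, is a [2+2] cycloreversion of a beta-lactone to a ketene and a carbonyl compound.

What do you see at each ring atom? C5 carries a hydrogen and a phenyl ring, and that phenyl ring bears a trifluoromethyl group para to C5. C5 is also the one stereocentre drawn in the molecule. C2, the neighbour of C5, is a methylene group with its two hydrogens. C3 carries the exocyclic carbonyl oxygen, and O8 is the ring oxygen, bonded to both C3 and C5. Count the ring and you get four atoms: C2, C3, O8 and C5.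

Which bonds are gone on the right? Two bonds break: C2-C5, between the methylene carbon and the carbon that bears the aryl group, and O8-C3, between the ring oxygen and the carbonyl carbon. The ring is open, and two separate molecules stand on the product side. What is new there? C2-C3 rises to a double bond, and that gives the parent ketene, in which C3 is doubly bonded both to C2 and to its oxygen. C5-O8 rises to a double bond as well, and that gives a substituted benzaldehyde, with O8 as its carbonyl oxygen and C5 as its formyl carbon. And the stereocentre? C5 has three neighbours in the aldehyde, and the stereocentre is gone.

Both levels are run on one set of geometries, from B3LYP-D3(BJ)/def2-SVP; electronic energies in the gas phase are used throughout; each reaction energy is taken between the separate, relaxed molecules of the two sides. This step's reaction energy reads 22.9 kcal/mol at B3LYP/def2-SVP and 27.1 kcal/mol at B3LYP-D3(BJ)/def2-SVP; that is a shift of +4.2 kcal/mol. Over 167 counted steps of this class, the same change of level shifts the reaction energy by +5.4 kcal/mol in the median, by +3.8 kcal/mol to +6.6 kcal/mol in eight of ten; this step is among those counted and lies inside that span. As to a further step of the class, its reaction energy at B3LYP/def2-SVP plus 5.4 kcal/mol stands for the one at B3LYP-D3(BJ)/def2-SVP; 1.6 kcal/mol is the margin (how far that span reaches from its median); what the margin covers is the shift's spread among the counted steps, not the error of either level. For this step the rule yields 22.9 kcal/mol plus 5.4 kcal/mol, that is 28.3 kcal/mol, where B3LYP-D3(BJ)/def2-SVP gives 27.1 kcal/mol, 1.2 kcal/mol away, inside the margin.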